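The forecaster could see the two reacting molecules as drawn, the bonds that change, the level and the medium, and it could see no number of the calculation. The reaction as drawn is `C/[N+:9]([CH2-:4])=[CH:2]\C.C/[CH:8]=[CH:5]\OC(F)(F)F>>C[N:9]1[CH2:4][C@@H:8](C)[C@@H:5](OC(F)(F)F)[C@@H:2]1C`. The step drawn here, read from left to right, is a 1,3-dipolar cycloaddition of an azomethine ylide to an alkene. Partner A is `[CH2-:4]/[N+:9](C)=[CH:2]/C`, which bears C2, C4 and N9, and partner B is `C/[CH:8]=[CH:5]\OC(F)(F)F`, which bears C5 and C8.

Reading the drawing, C2 carries a methyl group and a double bond to N9. C4 is a methylene end with the formal negative charge, and N9 carries a methyl group and the formal positive charge. In the other molecule, C8 carries a methyl group, C5 carries the trifluoromethoxy group through its oxygen, and the two carbons share a double bond. C2-C5 and C4-C8 are new bonds, so a ring of five atoms closes through N9, C2, C5, C8 and C4. C5-C8 drops to a single bond, and C2-N9 drops to a single bond.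

The forecaster reasoned that partner A would be the electron-rich member of the pair. It reasoned that the highest occupied orbital of partner A would have its larger coefficient at the less substituted end C4. It reasoned that the lowest unoccupied orbital of partner B would have its larger coefficient at C8, and that the oxygen lone pair would raise the electron density at C5, but this mistakes the polarity of an enol ether, where the lone pair raises the density at the far carbon, C8, and tends to weight that unoccupied orbital towards C5. The forecaster concluded that C4-C8 should be the more advanced bond at the transition state. It expected C2-C5 to lag because that bond would join the more substituted pair of carbons. The forecaster pictured a concerted but asynchronous transition state with a distinct length for each bond. The forecaster thought that partner B would give partner A no strong acceleration. It assumed that the methyl group on C8 and the trifluoromethoxy group on C5 would add to the barrier. The forecaster judged that both bonds would be only partway formed at the transition state, and it concluded that the saddle point would be early.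

The calculation starts from the frontier orbitals, and here the level is PBE0-D3(BJ)/def2-TZVP//B3LYP-D3(BJ)/def2-SVP in the gas phase, energies are told in electronic energy and a barrier is measured from the complex of the two partners, save where something else is named. By bond order is meant the Wiberg bond order in the IAO basis, by charge the IAO charge, at B3LYP-D3(BJ)/def2-SVP. The computed orbitals of the first molecule are the HOMO of partner A at -3.9 eV at B3LYP-D3(BJ)/def2-SVP and the LUMO of partner A at 0.1 eV at B3LYP-D3(BJ)/def2-SVP. Partner B has the HOMO of partner B at -7.0 eV at B3LYP-D3(BJ)/def2-SVP and the LUMO of partner B at 0.2 eV at B3LYP-D3(BJ)/def2-SVP. Across the pair, the gap from the HOMO of partner B to the LUMO of partner A at B3LYP-D3(BJ)/def2-SVP, 7.2 eV, is larger than the gap from the HOMO of partner A to the LUMO of partner B at B3LYP-D3(BJ)/def2-SVP, 4.1 eV. Charge passes from one molecule to the other on the way to the saddle point: partner A has given up 0.14 e of charge at the transition state, and partner B has taken up 0.14 e of charge at the transition state.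

The energy spent on changing shape comes next. Partner A pays an electronic distortion energy of partner A of 3.3 kcal/mol at B3LYP-D3(BJ)/def2-SVP in the gas phase. Partner B pays an electronic distortion energy of partner B of 4.3 kcal/mol at B3LYP-D3(BJ)/def2-SVP in the gas phase. Against these costs stands an electronic interaction energy of -12.9 kcal/mol between the two distorted partners at the transition state at B3LYP-D3(BJ)/def2-SVP in the gas phase.

How high is the climb from the complex of the two partners? Level after level on the same structures (the saddle point and the minima on both sides, from B3LYP-D3(BJ)/def2-SVP), the barrier in electronic energy above the complex of the two partners in the gas phase reads 1.8 kcal/mol at B3LYP-D3(BJ)/def2-SVP, 1.3 kcal/mol at B3LYP-D3(BJ)/6-31G(d), 1.4 kcal/mol at M06-2X/6-311+G(d,p), 1.0 kcal/mol at PBE0-D3(BJ)/def2-SVP and 1.5 kcal/mol at PBE0-D3(BJ)/def2-TZVP. The blind forecast of 14.0 kcal/mol for the barrier in electronic energy above the complex of the two partners at PBE0-D3(BJ)/def2-TZVP//B3LYP-D3(BJ)/def2-SVP in the gas phase proved 12.5 kcal/mol too high. Beyond the saddle point the path ends at the ring `C[C@@H]1CN(C)[C@@H](C)[C@@H]1OC(F)(F)F`, with a reaction energy that comes to -68.1 kcal/mol between the minima at the two ends of the path, in electronic energy at PBE0-D3(BJ)/def2-TZVP//B3LYP-D3(BJ)/def2-SVP in the gas phase.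

The transition state on this path is exo, and its geometry answers the question of the two new bonds. The optimised structure has C2-C5 at 2.53 Å at the transition state. The forecast of 2.45 Å for C2-C5 proved 0.08 Å too short, which counts as a hit. At the methylene end, the same structure shows C4-C8 at 2.60 Å. The forecast of 2.20 Å for C4-C8 proved 0.40 Å too short. Set side by side, C2-C5 at the transition state, 2.53 Å, is shorter than C4-C8, 2.60 Å. By these lengths, the forecast that C4-C8 would be the more advanced bond does not hold. For scale, the path closes with C2-C5 at 1.55 Å at the product end of the path and C4-C8 at 1.55 Å.

Lengths alone leave open how far the electrons have moved. The two new bonds appear as C2-C5 with a bond order of 0.18 at the transition state and C4-C8 with a bond order of 0.19. The bonds of the old framework stand as C5-C8 with a bond order of 1.70, C2-N9 with a bond order of 1.36 and C4-N9 with a bond order of 1.32. Measured along the whole path, C2-C5 has made 14% of its change in bond order, and C4-C8 has made 15% of its change in bond order. At the transition state, C4-C8 and C2-C5 are about equally far along, with a synchronicity of 0.96 at the transition state. On average the two forming bonds stand at 15% of their change in bond order at the transition state. The blind forecast that the transition state would be early holds: the saddle point is early.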